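The bonds change in a ring of carbon atoms, the one drawn in `O[C@H:4]1[CH2:6][CH2:5][C@H:8]1O>>[CH2:6]=[CH2:5].O/[CH:4]=[CH:8]\O`. In this step two carbon-carbon bonds break and two carbon-carbon single bonds become double bonds; the steps of its class, steps that start from one molecule, taken from two public data sets and computed anew, all share this pattern of bonds between the same elements. The class takes in which changing bonds share an atom and leaves out all else in a structure; in size the members go up to 10 non-hydrogen atoms. The starting molecule is a cyclobutane diol, with one hydroxyl group on each of two neighbouring carbons of its four-carbon ring. Round the ring as drawn, C4 is joined to C6, C6 to C5, C5 to C8, and C8 back to C4. C4 and C8 are the two carbons that carry oxygen; each also bears one hydrogen and is drawn as a stereocentre. C5 and C6 are methylene carbons, with two hydrogens each. The two ring bonds that are lost stand opposite each other: C4-C6 breaks and C5-C8 breaks. Each of them joins an oxygen-bearing carbon to a methylene carbon. C4-C8 rises to a double bond, and C6-C5 rises to a double bond. At the saddle point the reacting atoms form a ring of four atoms. One molecule gives two: ethene, whose new double bond joins the two methylene carbons, and an enediol, whose new double bond carries one hydroxyl group and one hydrogen at each end, with the hydroxyl groups drawn on the same side. The two barriers told here count from the minimum at the reactant end of the path; in this class one molecule passes through the saddle point; all at B3LYP-D3(BJ)/def2-SVP, geometries and harmonic frequencies too, as an ideal gas at 298.15 K and 1 atm. From electronic to Gibbs free energy a barrier adds three changes: zero-point energy, thermal enthalpy, and entropy times minus the temperature. In electronic energy the barrier is 90.8 kcal/mol, in free energy 85.9 kcal/mol: this step's correction comes to -4.9 kcal/mol. A lone molecule gives up neither its translation nor much of its rotation on the way up, so the entropy term stays small: -1.0 kcal/mol. Four in five of 63 counted steps of the class show a correction from -5.0 kcal/mol to -1.7 kcal/mol, median -3.3 kcal/mol; this step's correction lies inside that range. On a further step of the class take 3.3 kcal/mol off the electronic barrier and keep a margin of 1.7 kcal/mol: that held in at least four of five counted steps. On this step the rule predicts 87.5 kcal/mol, the calculation finds 85.9 kcal/mol, 1.6 kcal/mol away, inside the margin.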